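`Oc1n[nH:2][cH:1][cH:5]1`

Two bonds carry this step: C5-H5 breaks and C1-H5 forms. In `Oc1n[nH:2][cH:1][cH:5]1` the hydrogen H5 sits on C5, the ring carbon next to the carbon that bears the hydroxyl group. C1 is the neighbouring ring carbon, and it is joined to N2, which has a hydrogen of its own. The step moves H5 from C5 to the adjacent C1. The result is `OC1=[C+:5][CH2:1][NH:2][N-]1`, where C1 holds two hydrogens, C5 is drawn with a positive charge and no hydrogen, and the other ring nitrogen is drawn with a negative charge. The five-membered ring stays closed throughout, and the hydroxyl group is untouched.

At the saddle point C1, C5 and H5 form a three-membered ring, with N2 outside it. In the drawing, the double bond C1-C5 drops to a single bond.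

What does a chemist want to know about such a shift? How high is the barrier, and how much of that height is given back on reaching the charged product? And how does the answer depend on the level chosen for the energy, when the structures themselves are kept?

A convention comes before any energy: the level is B3LYP-D3(BJ)/def2-SVP in the gas phase and the energies are given in electronic energy, unless something else is named; a barrier is counted from the minimum at the reactant end of the path.

For the hydrogen shift the optimised structures yield a barrier in electronic energy above the minimum at the reactant end of the path at B3LYP-D3(BJ)/def2-SVP in the gas phase that comes to 83.3 kcal/mol. On the product side the same structures yield a reaction energy in electronic energy between the minima at the two ends of the path at B3LYP-D3(BJ)/def2-SVP in the gas phase that comes to 80.1 kcal/mol.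

Next comes the same functional and basis set with the dispersion term left out, as single points on the saddle point and both minima. The outcome here is a barrier in electronic energy above the minimum at the reactant end of the path at B3LYP/def2-SVP//B3LYP-D3(BJ)/def2-SVP in the gas phase that comes to 83.3 kcal/mol. As for the shift, going from B3LYP-D3(BJ)/def2-SVP to B3LYP/def2-SVP//B3LYP-D3(BJ)/def2-SVP, in electronic energy in the gas phase, moves the barrier, counted from the minimum at the reactant end of the path, by 0.0 kcal/mol, which counts as about the same. For the product side the single points show a reaction energy in electronic energy between the minima at the two ends of the path at B3LYP/def2-SVP//B3LYP-D3(BJ)/def2-SVP in the gas phase that comes to 80.1 kcal/mol.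

The remaining level changes both the functional and the basis set, again as single points. For the climb to the saddle point it returns a barrier in electronic energy above the minimum at the reactant end of the path at ωB97M-V/def2-TZVP//B3LYP-D3(BJ)/def2-SVP in the gas phase that comes to 81.0 kcal/mol. The product side comes out as a reaction energy in electronic energy between the minima at the two ends of the path at ωB97M-V/def2-TZVP//B3LYP-D3(BJ)/def2-SVP in the gas phase that comes to 79.3 kcal/mol. Against the level of the geometries, going from B3LYP-D3(BJ)/def2-SVP to ωB97M-V/def2-TZVP//B3LYP-D3(BJ)/def2-SVP, in electronic energy in the gas phase, lowers the barrier, counted from the minimum at the reactant end of the path, by 2.3 kcal/mol.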